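Two bonds have to break in `C[C:7]1=[C:5](c2ccoc2)[CH2:9][C:1](=O)[O:4][CH2:8]1>>C[C:7]([C:5](c1ccoc1)=[CH2:9])=[CH2:8].O=[C:1]=[O:4]`: C9-C1 and C8-O4. As drawn, from left to right, this step is a retro-hetero-Diels-Alder loss of carbon dioxide from a 3,6-dihydro-2-pyranone to a diene. The reactant is a six-membered cyclic ester whose ring runs through C1, O4, C8, C7, C5 and C9. C1 is the carbonyl carbon of the ester and O4 is its ring oxygen. C8, a methylene carbon, links O4 to C7. Another methylene carbon, C9, stands between C1 and C5. C5 and C7 share the ring's double bond. C7 carries a methyl group, and C5 carries a furan ring, bonded through a ring carbon that has no bond to the furan oxygen. Breaking C9-C1 and C8-O4 frees C1 with both its oxygens as carbon dioxide, and O4-C1 rises to a double bond. The other product is a diene with a chain of four carbons: C9-C5 rises to a double bond, C7-C8 rises to a double bond, and C5-C7 drops to a single bond. C8 and C9 are the two methylene ends of that chain. The level is B3LYP-D3(BJ)/def2-SVP throughout, and the kind of energy is electronic; each barrier stands above the reactant at its lowest located minimum; nothing was optimised in a solvent model: the gas-phase geometries are kept, and the energy in such a model is computed on them as they are. For this step a barrier of 37.4 kcal/mol in the gas phase stands beside one of 33.9 kcal/mol in a conductor-like polarizable continuum model of acetonitrile; that makes a shift of -3.5 kcal/mol. In the class as counted, 493 steps, the shift of the barrier has -2.4 kcal/mol as its median and -4.2 kcal/mol to -0.8 kcal/mol as the span of eight in ten; this step belongs to those counted and lies within that span. If a further step of this class is in question, the barrier in the conductor-like model of acetonitrile is estimated as the one in the gas phase less 2.4 kcal/mol, in most cases within 1.8 kcal/mol, the span's greatest distance from the median; the margin takes up the spread of the shift: how near a continuum model comes to a real solvent is another matter; at 1.8 kcal/mol the margin is over half of the median's 2.4 kcal/mol: the rule says which way the barrier shifts rather than how far. Worked through for this step, 37.4 kcal/mol less 2.4 kcal/mol equals 35.0 kcal/mol; in the conductor-like model of acetonitrile the calculation finds 33.9 kcal/mol; the gap, 1.1 kcal/mol, lies inside the margin; with nothing taken off the gap would be 3.5 kcal/mol.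

How often such an estimate holds was counted on some computed cases of the class; for further cases it may hold less often.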